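The bonds to make and to break all stand in this reaction: `C[C:3](=[CH2:2])[C:9](F)=[CH2:1].Fc1ccccc1C[CH:6]=[O:5]>>C[C:3]1=[C:9](F)[CH2:1][O:5][C@H:6](Cc2ccccc2F)[CH2:2]1`. What has to be made? Two new bonds form, C2-C6 and C1-O5. They tie the two methylene ends of `[CH2:2]=[C:3](C)[C:9](=[CH2:1])F` to the carbonyl group of `[O:5]=[CH:6]Cc1ccccc1F`: C2 meets the carbonyl carbon C6, and C1 meets the oxygen O5. What has to give way? C2-C3 drops to a single bond, C9-C1 drops to a single bond, and C6-O5 drops to a single bond. C3-C9 rises to a double bond, and you can see it in the product, where C3 carries the methyl group and C9 carries the fluorine. Count round the product ring: C3, C9, C1, O5, C6, C2, six atoms. The step drawn here, read from left to right, is a hetero-Diels-Alder reaction of a diene with a heterodienophile.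

Where was the geometry found? The saddle point and the minima on both sides were optimised at B3LYP-D3(BJ)/def2-SVP in the gas phase, and every other level in this lecture is a single point on those geometries. At the saddle point the reacting atoms form a ring of six atoms, and its shape is endo. Two questions stay open. How high is the barrier at each level? And how far does the number differ from one level to the next?

One convention for what comes: unless something else is named, barriers are counted from the separated molecules and given in electronic energy, in the gas phase, at B3LYP-D3(BJ)/def2-SVP. The calculation gives a barrier of 21.2 kcal/mol in electronic energy above the separated molecules at B3LYP-D3(BJ)/def2-SVP in the gas phase. For the step as a whole you get a -28.0 kcal/mol reaction energy in electronic energy between the separate, relaxed molecules of the two sides at B3LYP-D3(BJ)/def2-SVP in the gas phase.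

Now keep the functional and change the basis set: what does B3LYP-D3(BJ)/def2-TZVP say? This single point yields a barrier of 25.0 kcal/mol in electronic energy above the separated molecules at B3LYP-D3(BJ)/def2-TZVP//B3LYP-D3(BJ)/def2-SVP in the gas phase. The step as a whole carries a -21.2 kcal/mol reaction energy in electronic energy between the separate, relaxed molecules of the two sides at B3LYP-D3(BJ)/def2-TZVP//B3LYP-D3(BJ)/def2-SVP in the gas phase. From B3LYP-D3(BJ)/def2-SVP to B3LYP-D3(BJ)/def2-TZVP//B3LYP-D3(BJ)/def2-SVP the barrier, counted from the separated molecules, rises by 3.8 kcal/mol; both barriers are in electronic energy in the gas phase.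

What about B3LYP/6-31G(d)? Here you find a barrier of 27.8 kcal/mol in electronic energy above the separated molecules at B3LYP/6-31G(d)//B3LYP-D3(BJ)/def2-SVP in the gas phase. Beside it stands a -22.1 kcal/mol reaction energy in electronic energy between the separate, relaxed molecules of the two sides at B3LYP/6-31G(d)//B3LYP-D3(BJ)/def2-SVP in the gas phase. From B3LYP-D3(BJ)/def2-SVP to B3LYP/6-31G(d)//B3LYP-D3(BJ)/def2-SVP the barrier, counted from the separated molecules, rises by 6.6 kcal/mol; both barriers are in electronic energy in the gas phase.

And M06-2X/6-311+G(d,p), another functional with another basis set? Its single point delivers a barrier of 26.1 kcal/mol in electronic energy above the separated molecules at M06-2X/6-311+G(d,p)//B3LYP-D3(BJ)/def2-SVP in the gas phase. For the whole step you have a -29.1 kcal/mol reaction energy in electronic energy between the separate, relaxed molecules of the two sides at M06-2X/6-311+G(d,p)//B3LYP-D3(BJ)/def2-SVP in the gas phase. From B3LYP-D3(BJ)/def2-SVP to M06-2X/6-311+G(d,p)//B3LYP-D3(BJ)/def2-SVP the barrier, counted from the separated molecules, rises by 4.9 kcal/mol; both barriers are in electronic energy in the gas phase.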